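The forecaster had the drawn structures, the list of bonds that change, the level and the medium, and it had no number from any calculation. The reaction in front of it was `C[O:7][CH:4](O)/[C:2](N)=[CH:8]\C>>C[O:7][CH:8](C)/[C:2](N)=[CH:4]/O`. On the left, C4 carries O7 with its methyl group, a hydroxyl group and a bond to C2. C2 carries an amino group and is drawn double to C8, which carries a methyl group. On the right, O7 stands on C8 and the double bond is drawn between C2 and C4. Thus C8-O7 forms and C4-O7 breaks, while C2-C8 drops to a single bond and C4-C2 rises to a double bond. No hydrogen moves. The drawing leaves three things open: the height of the saddle point, the two carbon-oxygen distances there, and the look of the transition state.

The forecaster reasoned that this shift could have no well-ordered cyclic transition state. It pictured a polarised arrangement in its place, with much negative charge on the methoxy oxygen and an allyl cation in the three-carbon unit. The forecaster argued that the amino group on C2 and the hydroxyl group on C4 would donate into that cation, but it was mistaken about the amino group, which stands on the middle carbon, where an allyl cation's empty orbital has a node. It concluded that this donation would hold the barrier down. The forecaster pictured O7 bridging C4 and C8 through two long partial bonds. It expected C4-O7 to be the shorter of the two, because of the second oxygen on C4 and the supposed push of the donor at C2. The forecaster judged reactant and product to be of comparable stability, so it expected a central transition state.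

What has to be established before anything else is that a saddle point connects the two ends. The calculation locates one with a single imaginary frequency of 256i cm-1, and there the reacting atoms form a ring of four atoms. Does anything stop on the way from one end to the other? The path has a single stage.

Where, then, does O7 sit at the saddle point? Take the bond that has to go. The optimised reactant has a C4-O7 distance of 1.40 Å at the reactant end of the path, and the saddle point has a C4-O7 distance of 2.29 Å at the transition state. The forecast of 2.10 Å for C4-O7 came out 0.19 Å too short. The new bond needs the same two checks. The product end has a C8-O7 distance of 1.42 Å at the product end of the path, and the saddle point has a C8-O7 distance of 2.32 Å at the transition state. The forecast of 2.25 Å for C8-O7 came out 0.07 Å too short, which counts as a hit. Placed side by side, C8-O7 at the transition state, 2.32 Å, and C4-O7, 2.29 Å, are about the same.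

Distances alone say nothing about how much bonding remains across them, so a second measure is needed. Bond orders are Wiberg bond orders in the IAO basis and charges are IAO charges, at B3LYP-D3(BJ)/def2-SVP. The saddle point has a bond order of 0.29 for C4-O7 at the transition state and a bond order of 0.30 for C8-O7. In the carbon frame, the optimised structure has a bond order of 1.43 for C2-C8 and a bond order of 1.32 for C4-C2. How far has each changing bond come from its starting value? By this measure, C4-O7 has covered 70% of the way to its product bond order, and C8-O7 has covered 30% of the way to its product bond order. The two forming and breaking bonds have made 50% of their change in bond order on average, with a synchronicity of 0.60 at the transition state. The blind forecast that the transition state would be central holds: this is a central transition state. As for the sequence, along the path C4-O7 changes before C8-O7. In the motion across the saddle point, of the stretching of the two forming and breaking bonds in the imaginary mode, C8-O7 makes up 72%.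

That leaves the energy, and an energy means nothing until its terms are fixed. The level is ωB97M-V/def2-TZVP//B3LYP-D3(BJ)/def2-SVP in the gas phase and the energies are given in electronic energy, unless something else is named; a barrier is counted from the minimum at the reactant end of the path. Between the two ends of the path lies a reaction energy of 3.4 kcal/mol in electronic energy between the minima at the two ends of the path at ωB97M-V/def2-TZVP//B3LYP-D3(BJ)/def2-SVP in the gas phase. How high is the climb to the saddle point? In the calculation, the barrier in electronic energy above the minimum at the reactant end of the path in the gas phase, always with the saddle point and the minima on both sides as optimised at B3LYP-D3(BJ)/def2-SVP, comes to 63.0 kcal/mol at B3LYP-D3(BJ)/def2-SVP, 73.0 kcal/mol at M06-2X/def2-TZVP and 68.8 kcal/mol at ωB97M-V/def2-TZVP. The blind forecast of 33.0 kcal/mol for the barrier in electronic energy above the minimum at the reactant end of the path at ωB97M-V/def2-TZVP//B3LYP-D3(BJ)/def2-SVP in the gas phase came out 35.8 kcal/mol too low.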